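Faced with `O=[S:2]1(=O)[CH2:3][CH:7]=[CH:5][C:1](c2c(F)c(F)c(F)c(F)c2F)=[CH:10][CH2:9]1>>O=[S:2]=O.Fc1c(F)c(F)c(/[C:1](=[CH:5]/[CH:7]=[CH2:3])[CH:10]=[CH2:9])c(F)c1F`, the forecaster's first thought was that the sulfur should leave the ring with both of its oxygens and let go of its two carbon neighbours.

The step drawn here, read from left to right, is a cheletropic loss of sulfur dioxide from a 2,7-dihydrothiepine 1,1-dioxide to a hexa-1,3,5-triene whose middle double bond is cis along the chain.

Before going on, read the drawing with me. The ring of the reactant has seven atoms, one of them sulfur. Walk round it and you pass S2, C3, C7, C5, C1, C10, C9 and come back to S2. Which bonds must change? C3-S2 and C9-S2 break. C3-C7 rises to a double bond, as do C5-C1 and C10-C9, while C7-C5 and C1-C10 drop to a single bond. And the pentafluorophenyl group? It stands on C1, the atom that links the two arms of the triene.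

What would you reason from this drawing alone? The forecaster reasoned that a very stable small molecule and a conjugated triene should pay for the two lost bonds to sulfur. The forecaster concluded that this trade would set the height of the barrier.

Now look at the two ends of the ring. From the structures one would expect electron density at C9 to spread over C10 and C1 and into the fluorinated ring as C9-S2 stretches. Density at C3 would have no help from the aryl group, and the forecaster mistakenly thought it could spread only over C7 and C5, though it can also reach C10 through the diene. The forecaster concluded that C9-S2 should be clearly longer than C3-S2 at the transition state. The forecaster also expected the conjugation to be only partly developed there, with the sulfur still near both ends, and it judged that the transition state would be central.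

Now open the calculation. Is there a true saddle point? Yes: the optimised structure has a single imaginary frequency of 251i cm-1. The path has a single stage. Of the stretching of the two breaking bonds in the imaginary mode, C3-S2 makes up 65%.

How high is the pass? You need the convention for that: unless something else is named, an energy here is an enthalpy at ωB97M-V/def2-TZVP on geometries from B3LYP-D3(BJ)/def2-SVP in the gas phase, and a barrier is counted from the minimum at the reactant end of the path. Across the whole step the calculation gives a 21.8 kcal/mol reaction energy in enthalpy between the minima at the two ends of the path at ωB97M-V/def2-TZVP//B3LYP-D3(BJ)/def2-SVP in the gas phase. The guess that the products would pay for the two lost bonds does not hold in enthalpy at this level: the step is uphill. The climb to the saddle point comes out as a barrier of 35.5 kcal/mol in enthalpy above the minimum at the reactant end of the path at ωB97M-V/def2-TZVP//B3LYP-D3(BJ)/def2-SVP in the gas phase. The blind forecast of 30.0 kcal/mol for the barrier in enthalpy above the minimum at the reactant end of the path at ωB97M-V/def2-TZVP//B3LYP-D3(BJ)/def2-SVP in the gas phase was 5.5 kcal/mol too low.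

What about the geometry of the two departing bonds? Take the C3 side, where the ring has C3-S2 at 1.85 Å at the reactant end of the path and the saddle point has C3-S2 at 2.29 Å at the transition state. The forecast of 2.25 Å for C3-S2 was 0.04 Å too short, which counts as a hit. Cross to the C9 side, where the ring has C9-S2 at 1.85 Å at the reactant end of the path and the saddle point has C9-S2 at 2.50 Å at the transition state. The forecast of 2.45 Å for C9-S2 was 0.05 Å too short, which counts as a hit.

How far have the bonds come? To answer that you need one more convention: the bond orders are of Wiberg's kind, in the IAO basis and the charges are IAO charges, at B3LYP-D3(BJ)/def2-SVP. For the departing pair the saddle point has C3-S2 with a bond order of 0.31 at the transition state and C9-S2 with a bond order of 0.20. C3-S2 stands at 60% of its change in bond order, and C9-S2 stands at 72% of its change in bond order. Along the carbon chain, the bonds on their way to double bonds show C3-C7 with a bond order of 1.47, C5-C1 with a bond order of 1.45 and C10-C9 with a bond order of 1.59. The two on their way to single bonds show C7-C5 with a bond order of 1.36 and C1-C10 with a bond order of 1.26.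

And the sulfur itself? The calculation has S2 with a charge of 1.91 e at the reactant end of the path and S2 with a charge of 1.47 e at the transition state.

Take the departing pair as one unit: the two breaking bonds have made 66% of their change in bond order on average, with a synchronicity of 0.91 at the transition state.

That leaves the place of the saddle point along the path. The blind forecast that the transition state would be central does not hold: the transition state is late.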